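`CC(C)C[C:4]([C-:5](C#N)[N+:1](C)=[CH2:3])=[O:7]>>CC(C)C[C:4]1=[C:5](C#N)[N:1](C)[CH2:3][O:7]1`

`C[N+:1](=[CH2:3])[C-:5](C#N)[CH:4]=[O:7]>>C[N:1]1[CH2:3][O:7][CH:4]=[C:5]1C#N`

Read from left to right, both reactions drawn here are of one class: each is a ring closure of an acyl azomethine ylide to a 4-oxazoline.

The one change between the two structures is the group on C4: the isobutyl member has an isobutyl group there, and the hydrogen member has a hydrogen atom. Everything else in the two drawings is the same, and the atom labels serve for both. Each reactant is an open-chain ylide. N1 carries a methyl group, a formal positive charge and a double bond to the methylene carbon C3. C5 carries the formal negative charge, a cyano group and the carbonyl carbon C4, and C4 is double-bonded to O7. In both reactions one new bond forms, C3-O7, between the methylene carbon and the carbonyl oxygen, and no bond breaks. As drawn, N1-C3 drops to a single bond, C4-O7 drops to a single bond, and C5-C4 rises to a double bond. The changed group sits directly on C4, which is bonded to O7, the atom that gains the new bond. Each product is a neutral five-membered ring with one nitrogen and one oxygen. Its ring runs through O7, C3, N1, C5 and C4, with the methyl group on N1, the cyano group on C5, and the isobutyl group or the hydrogen atom on C4.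

All barriers here come from one level, B3LYP-D3(BJ)/def2-SVP, in the gas phase; no structure is optimised anew for the other kind of energy: geometries and harmonic frequencies are those of B3LYP-D3(BJ)/def2-SVP; a barrier means, for both members, the height above the reactant at its lowest located minimum; two barriers that lie 1.0 kcal/mol or less apart count as too close to call; a zero-point-corrected energy holds the electronic energy and the zero-point energy of the harmonic vibrations.

In electronic energy one finds a barrier of 9.2 kcal/mol for the isobutyl member and of 11.1 kcal/mol for the hydrogen member: the two lie 1.9 kcal/mol apart, and the isobutyl member has the lower barrier.

In the zero-point-corrected energy the barrier is 8.9 kcal/mol for the isobutyl member and 11.0 kcal/mol for the hydrogen member: the isobutyl member has the lower barrier, by 2.1 kcal/mol.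

Going from electronic energy to the zero-point-corrected energy, the barrier of the isobutyl member moves by -0.3 kcal/mol, that of the hydrogen member by -0.1 kcal/mol; with its sign, as the hydrogen member's barrier less the isobutyl member's, the gap reads +1.9 kcal/mol and then +2.1 kcal/mol: a move of 0.2 kcal/mol.

For the 30 pairs counted in this class, which 33 reactions make up, the median size of a barrier's move is 0.2 kcal/mol, that of a gap's move 0.1 kcal/mol; 0.1 kcal/mol or less is the move of eight gaps in ten; of the 16 pairs with a called gap in electronic energy the order is the same in the zero-point-corrected energy for 16, the other way round for none and too close to call for none; this pair is among those counted.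

Should a further pair of this class come up, carry the gap over from electronic energy to the zero-point-corrected energy unchanged and allow 0.1 kcal/mol, which covers eight cases of ten; a single barrier is another matter: its median move, 0.2 kcal/mol, is at least twice the gap's, 0.1 kcal/mol; these numbers leave aside how near the harmonic treatment comes to the truth.

For this pair the gap's move is 0.2 kcal/mol: beyond the 0.1 kcal/mol that covers eight cases of ten; and the order stands: the lower barrier is the isobutyl member's in electronic energy and in the zero-point-corrected energy.

How often such an estimate holds was counted on some computed cases of the class; for further cases it may hold less often.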